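The reactant is a four-membered lactone ring that carries a carbonyl oxygen, an exocyclic methylene group and a methyl group.

`C=[C:5]1[O:1][C:4](=O)[CH:9]1C>>C=[C:5]=[CH:9]C.O=[C:4]=[O:1]`

In the drawing the ring comes apart into a methyl-substituted allene and carbon dioxide: C9-C4 breaks and C5-O1 breaks. The reacting atoms form a ring of four atoms at the transition state, and at the product end of the path the product molecules lie side by side in one complex.

The IAO charges on the labelled atoms, at B3LYP-D3(BJ)/def2-SVP, in e, each at the reactant end of the path, at the transition state and at the product end: C9 -0.18, -0.23, -0.18; C5 0.21, 0.24, 0.01; O1 -0.33, -0.51, -0.34; C4 0.53, 0.58, 0.68.

O1 is the ring oxygen, placed between the carbonyl carbon and the carbon that bears the methylene group; of the three places it is at the transition state that O1 is most negative: by 0.18 e against the reactant end of the path, by 0.17 e against the product end.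

Taken together, the labelled atoms bear more charge, whatever its sign, at the transition state than at either end of the path.

The Wiberg bond orders (IAO basis, at B3LYP-D3(BJ)/def2-SVP) of the bonds that change, again at the reactant end of the path, the transition state and the product end: C9-C4 0.93, 0.54, 0.00; C5-O1 0.98, 0.21, 0.00; C9-C5 0.98, 1.28, 1.92; C4-O1 0.99, 1.48, 1.93.

C5-O1 joins the ring oxygen to the methylene-bearing carbon, and C9-C4 joins the methyl-bearing carbon to the carbonyl carbon; at the transition state C5-O1, which breaks, has gone through 79% of its change in bond order, the most among the bonds that form or break, and C9-C4, which breaks, through 41%, the least.

The synchronicity at the transition state is 0.69: it is counted only over the bonds that form or break (C9-C4 and C5-O1), not over those that only change their order, and 1 would mean that all of them have gone through the same share of their change in bond order.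

Reactant end of the path, transition state, product end: in that order, the sum of the Wiberg orders of the changing bonds that end at one atom: O1 (C5-O1 and C4-O1): 1.97, 1.69, 1.93, the transition state's the lowest of the three.

Of every 100 labelled atoms, in the steps computed for this set as this one was, that have two or more changing bonds and are more negative at the transition state than at either end of the path, the sum of these bonds' orders is lowest at the transition state, by 0.10 or more against both ends, in 95, neither lowest nor highest by that much in 5, and highest in 0; O1 is one of the 95 with the lowest sum at the transition state.

For the opening of the lactone ring into the allene and carbon dioxide the calculation finds a barrier of 51.4 kcal/mol in electronic energy above the minimum at the reactant end of the path at ωB97M-V/def2-TZVP//B3LYP-D3(BJ)/def2-SVP in the gas phase.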